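Question: how high does one saddle point of this step stand at each level of theory available, and how far does each barrier lie from the barrier at the level of the geometry?

The step as drawn is `Br[C:5]([CH:7]=[CH2:6])=[CH2:9].FC[CH:4]=[O:8]>>FC[C@@H:4]1[CH2:9][C:5](Br)=[CH:7][CH2:6][O:8]1`. Bromine sits on C5, an inner carbon of the chain of C9, C5, C7 and C6. C9 is a methylene end bonded to C5, and C6 is a methylene end bonded to C7, which carries one hydrogen. In the other molecule, C4 is the aldehyde carbon, double-bonded to O8 and carrying a fluoromethyl group.

Two bonds form: C9-C4 and C6-O8. C4-O8 drops to a single bond, C9-C5 drops to a single bond, and C7-C6 drops to a single bond. C5-C7 rises to a double bond. The product is a ring of six atoms, C4, C9, C5, C7, C6 and O8, with bromine on C5 and the fluoromethyl group on C4. The step drawn here, read from left to right, is a hetero-Diels-Alder reaction of a diene with a heterodienophile. At the saddle point the reacting atoms form a ring of six atoms, and the shape is exo.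

The saddle point and the minima on both sides were optimised at B3LYP-D3(BJ)/def2-SVP, and every other level is a single point on those geometries. Two questions are open. What barrier does each level give? How far does each single point lie from the geometry's own level?

Unless the sentence names something else, read every energy as electronic energy at B3LYP-D3(BJ)/def2-SVP in the gas phase and every barrier as measured from the separated molecules. The geometry's own level gives a barrier of 17.0 kcal/mol in electronic energy above the separated molecules at B3LYP-D3(BJ)/def2-SVP in the gas phase. The first single point comes to a barrier of 22.3 kcal/mol in electronic energy above the separated molecules at B3LYP/6-31G(d)//B3LYP-D3(BJ)/def2-SVP in the gas phase. Next, with the functional of the geometry's level kept and the basis set exchanged, stands a barrier of 20.9 kcal/mol in electronic energy above the separated molecules at B3LYP-D3(BJ)/def2-TZVP//B3LYP-D3(BJ)/def2-SVP in the gas phase. The third single point exchanges the functional as well, and there the calculation arrives at a barrier of 22.9 kcal/mol in electronic energy above the separated molecules at M06-2X/def2-TZVP//B3LYP-D3(BJ)/def2-SVP in the gas phase.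

Now the reaction energies, taken in the same order of levels. The geometry's own level places the step at a reaction energy of -31.4 kcal/mol in electronic energy between the separate, relaxed molecules of the two sides at B3LYP-D3(BJ)/def2-SVP in the gas phase. The first single point yields a reaction energy of -26.5 kcal/mol in electronic energy between the separate, relaxed molecules of the two sides at B3LYP/6-31G(d)//B3LYP-D3(BJ)/def2-SVP in the gas phase. The second yields a reaction energy of -24.1 kcal/mol in electronic energy between the separate, relaxed molecules of the two sides at B3LYP-D3(BJ)/def2-TZVP//B3LYP-D3(BJ)/def2-SVP in the gas phase. The third yields a reaction energy of -31.9 kcal/mol in electronic energy between the separate, relaxed molecules of the two sides at M06-2X/def2-TZVP//B3LYP-D3(BJ)/def2-SVP in the gas phase.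

That leaves the second question, the distance of each barrier from the geometry's own level, in the same order. For the first single point, from B3LYP-D3(BJ)/def2-SVP to B3LYP/6-31G(d)//B3LYP-D3(BJ)/def2-SVP the barrier, counted from the separated molecules, rises by 5.3 kcal/mol; both barriers are in electronic energy in the gas phase. For the second, from B3LYP-D3(BJ)/def2-SVP to B3LYP-D3(BJ)/def2-TZVP//B3LYP-D3(BJ)/def2-SVP the barrier, counted from the separated molecules, rises by 3.9 kcal/mol; both barriers are in electronic energy in the gas phase. For the third, from B3LYP-D3(BJ)/def2-SVP to M06-2X/def2-TZVP//B3LYP-D3(BJ)/def2-SVP the barrier, counted from the separated molecules, rises by 5.9 kcal/mol; both barriers are in electronic energy in the gas phase.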